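What did the forecaster have to work with? The drawn structures, the list of changing bonds, the level and the medium. Nothing from the calculation itself. I put myself in the same seat and look at the reaction: `[H]/N=[C:1](/C)[C@@H:9](O)[CH2:2][NH2:4]>>O[CH:9]=[CH2:2].[H]/N=[C:1](/C)[NH2:4]`.

I read the reactant, `[H]/N=[C:1](/C)[C@@H:9](O)[CH2:2][NH2:4]`. C1 is the imine carbon and carries a methyl group. C9 sits next to it and carries the hydroxyl group. C2 is the methylene carbon, and N4 is the amino nitrogen on it. Now the products. In `[H]/N=[C:1](/C)[NH2:4]` N4 is bonded to C1. In `O[CH:9]=[CH2:2]` only C9 and C2 remain, with the hydroxyl group on C9. I commit to the bookkeeping. C1-N4 forms. C9-C1 breaks. C2-N4 breaks. C9-C2 rises to a double bond. The four reacting atoms make a ring of four.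

Now the forecast. The forecaster reasoned that a four-membered exchange of this kind is awkward in shape and poorly matched in its orbitals, so the barrier should be high. It reasoned that the imine nitrogen would make C1 a weaker partner for N4, which should push the barrier up. The forecaster thought the hydroxyl group would help C9 give up its bond to C1. It reasoned that the conjugation shared by the two nitrogens in the product should pull the barrier back down somewhat. The forecaster expected the two sides to lie close in energy, so the transition state should be central. The forming and breaking bonds were expected to be roughly equally developed there. It expected C1-N4 to be stretched, and C2-N4 was expected to be stretched slightly further.

On to the geometry. The saddle point shows 1.55 Å for C1-N4 and 1.86 Å for C9-C1 and 1.95 Å for C2-N4 at the transition state. I want to know how much bonding stands behind those distances. A word on terms: by bond order is meant the Wiberg bond order in the IAO basis, by charge the IAO charge, at B3LYP-D3(BJ)/def2-SVP on the data set's geometries. The calculation gives C1-N4 with a bond order of 0.85 at the transition state and C9-C2 with a bond order of 1.23. On the two breaking bonds: the bond order of C9-C1 at the transition state, 0.53, and that of C2-N4, 0.48, are about the same. On the share of change in each: C1-N4 stands at 73% of its change in bond order at the transition state, and C9-C1 stands at 45% of its change in bond order. For the third bond, C2-N4 stands at 54% of its change in bond order. On the forming bond and the carbon-carbon bond beside it: C1-N4 is further along than C9-C1 at the transition state. The forming bond is further ahead of the breaking bonds than the guess of roughly equal development had it. Over the whole set, the three forming and breaking bonds have made 57% of their change in bond order on average at the transition state.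

Now I need energies, and a convention for them: unless something else is named, an energy here is an electronic energy at B3LYP-D3/TZVP in the gas phase, and a barrier is counted from the reactant as the data set optimised it on its own. The RGD1 data set reports no path followed from this saddle point at a DFT level; it assigned the saddle point to this reaction with a trained classifier; the energies, at B3LYP-D3/TZVP, are the set's own, and the bond orders and charges are ours, at B3LYP-D3(BJ)/def2-SVP on the set's geometries. The calculation gives a barrier of 72.7 kcal/mol in electronic energy at B3LYP-D3/TZVP in the gas phase (above the reactant as the data set optimised it on its own). For the balance of the two sides it gives a reaction energy in electronic energy at B3LYP-D3/TZVP in the gas phase (between the molecules of the two sides, each as the data set optimised it on its own) that comes to 12.3 kcal/mol. At this level, the calculation puts the separate products further above the reactant than the guess of two sides close in energy suggested. For the back reaction it gives a reverse barrier in electronic energy at B3LYP-D3/TZVP in the gas phase (above the separate products, each as the data set optimised it on its own) that comes to 60.4 kcal/mol.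

Item by item now. On the look of the saddle point: the blind forecast that the transition state would be central holds: this is a central transition state. On the breaking carbon-nitrogen bond: the blind forecast of 1.95 Å for C2-N4 at the transition state came out exactly right, which counts as a hit. On the forming carbon-nitrogen bond: the forecast of 1.90 Å for C1-N4 came out 0.35 Å too long. On the height: the blind forecast of 49.0 kcal/mol for the barrier in electronic energy at B3LYP-D3/TZVP in the gas phase (above the reactant as the data set optimised it on its own) came out 23.7 kcal/mol too low.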